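What can be read off the structures as drawn? The amino member is `[H]/N=[C:2](/N)[C:6](=C)/[N:8]=[N:1]/N` and the methyl member is `[H]/N=[C:2](/C)[C:6](=C)/[N:8]=[N:1]/N`. In each, C2 is doubly bonded to an imine nitrogen and singly bonded to C6. C6 carries a terminal methylene group and N8, N8 is doubly bonded to N1, and N1 bears an amino group.

Which bonds must change? The amino member reacts as `[H]/N=[C:2](/N)[C:6](=C)/[N:8]=[N:1]/N>>[H]/N=[C:2](/N)[N:1](N)[N:8]=[C:6]=C`. C2-N1 forms and C2-C6 breaks. In the product C6 is doubly bonded both to N8 and to the methylene carbon, and N8-N1 has dropped to a single bond. The four reacting atoms C2, C6, N8 and N1 make a ring of four atoms at the saddle point.

What is varied, and where does it sit? Only the third group on C2 differs, an amino group in one member and a methyl group in the other. It stands directly on the atom that gives up one bond and receives another.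

What would one expect from the structures alone? The forecaster pictured a bridged arrangement in which the lone pair of N1 engages C2. It reasoned that the step should depend on how willingly C2 takes up electron density. A methyl group was thought to leave that willingness intact. An amino group would push its lone pair into the neighbouring carbon-nitrogen double bond, and the forecaster argued that this would make C2 a poorer target for N1. The forecaster reasoned that the same delocalisation would also stabilise the reactant, and that it would be partly disturbed at the saddle point. The forecaster assumed that the departing C6 fragment would behave alike in both members, so the whole difference should stem from C2.

How are the energies counted? For all that comes next, the level is B3LYP-D3/TZVP in the gas phase and the energies are given in electronic energy, unless something else is named; a barrier is counted from the reactant as the data set optimised it on its own. The energies are the RGD1 data set's own, at B3LYP-D3/TZVP; the set assigned each saddle point to its reaction with a trained classifier and reports no path followed from any of them at a DFT level; bond orders and charges are ours, at B3LYP-D3(BJ)/def2-SVP on the data set's geometries.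

What does the change do to the barrier? The calculation gives a clear answer: the barrier in electronic energy at B3LYP-D3/TZVP in the gas phase (above the reactant as the data set optimised it on its own) of the amino member lies 2.1 kcal/mol above that of the methyl member. On which member lies where: the blind forecast that the methyl member would have the lower barrier holds: the barrier in electronic energy at B3LYP-D3/TZVP in the gas phase (above the reactant as the data set optimised it on its own) for the amino member, 76.4 kcal/mol, is higher than that for the methyl member, 74.3 kcal/mol. On the size of the gap: the blind forecast of 4.0 kcal/mol for the gap by which the methyl member would lie below the other, both barriers taken in electronic energy at B3LYP-D3/TZVP in the gas phase (above the reactant as the data set optimised it on its own), came out 1.9 kcal/mol too large, which counts as a hit.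

How does the breaking bond look at each saddle point? The varied group stands on C2. The bond to ask about next is the one from C2 to C6, and the calculation finds that C6-C2 at the transition state of the methyl member, 2.02 Å, is shorter than C2-C6 at the transition state of the amino member, 2.09 Å.

What of the forming bond and the shares of change? Here the bond orders are of Wiberg's kind, in the IAO basis, at B3LYP-D3(BJ)/def2-SVP on the data set's geometries. With that said, the two members are about the same in the C2-N1 distance, the mean share of their change in bond order that the two forming and breaking bonds have made and the synchronicity, all at the transition state. On the position of the saddle point, the transition state is central in both members.

Where does each product lie in energy? The calculation finds that the reaction energy in electronic energy at B3LYP-D3/TZVP in the gas phase (between the molecules of the two sides, each as the data set optimised it on its own) for the methyl member, 14.3 kcal/mol, is lower than that for the amino member, 18.3 kcal/mol.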